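The cyano member: `N#C[C:9]#[N+:8][O-:6].C[C:2](C)=[CH:3]C#N>>C[C:2]1(C)[O:6][N:8]=[C:9](C#N)[C@@H:3]1C#N`. The methoxycarbonyl member: `N#C[C:9]#[N+:8][O-:6].COC(=O)[CH:3]=[C:2](C)C>>COC(=O)[C@@H:3]1[C:9](C#N)=[N:8][O:6][C:2]1(C)C`. The two reactions shown share their class: either one, taken from left to right as drawn, is a 1,3-dipolar cycloaddition of a nitrile oxide to an alkene.

The single change between the two drawings is the group on C3: a cyano group in the cyano member, a methoxycarbonyl group in the methoxycarbonyl member. On the left-hand side of each member stand two molecules. One is the nitrile oxide `N#C[C:9]#[N+:8][O-:6]`, common to both members, with the chain C9, N8, O6. The other is an alkene with the double bond C3-C2, in which C2 carries two methyl groups and C3 carries one hydrogen and the varied group. On the right-hand side of each member stands one molecule, with a ring of five atoms running C2, O6, N8, C9, C3. Two new bonds are present there, C9-C3 and O6-C2. C3-C2 drops to a single bond, and C9-N8, a triple bond on the left-hand side, is a double bond on the right-hand side. The positive formal charge on N8 and the negative one on O6 are gone. No link between two atoms is lost. The varied group sits directly on C3, one of the atoms whose bonds change, on both sides of each reaction; in the ring, C3 is joined to C9 and C2.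

Lower means more negative or less positive, and a lower member is named only where the two differ by more than 1.0 kcal/mol; either member's reaction energy is a difference between the separate, relaxed molecules of the two sides: right-hand side less left-hand side; the four reaction energies are electronic energies, computed for the gas phase; the same structures, those optimised at B3LYP-D3(BJ)/def2-SVP, are used at both levels. At M06-2X/def2-TZVP the reaction energy of the cyano member is -40.8 kcal/mol and that of the methoxycarbonyl member -46.6 kcal/mol; the methoxycarbonyl member's reaction energy is the lower of the two, by 5.8 kcal/mol. The cyano member has a reaction energy of -45.6 kcal/mol at ωB97M-V/def2-TZVP, the methoxycarbonyl member one of -51.5 kcal/mol, so that the methoxycarbonyl member lies 5.9 kcal/mol lower. The difference, the methoxycarbonyl member's reaction energy less the cyano member's, is itself a reaction energy: that of a formal exchange, the methoxycarbonyl member's reaction run forwards and the cyano member's run backwards. The step from M06-2X/def2-TZVP to ωB97M-V/def2-TZVP changes the reaction energy of the cyano member by -4.8 kcal/mol and that of the methoxycarbonyl member by -4.9 kcal/mol: the difference goes from -5.8 kcal/mol to -5.9 kcal/mol, a change of 0.1 kcal/mol. In this class, where 935 pairs of 1,017 reactions are counted, 0.3 kcal/mol is the median size of a difference's change, 4.2 kcal/mol that of a reaction energy's shift; in eight pairs out of ten the change is 0.6 kcal/mol or less; ranking is possible at M06-2X/def2-TZVP for 644 pairs: at ωB97M-V/def2-TZVP the ranking comes out the same in 606, opposite in none, too close to call in 38; this pair is one of the pairs counted for the class. Given a further pair from this class, take the difference at ωB97M-V/def2-TZVP to be its value at M06-2X/def2-TZVP: within 0.6 kcal/mol of that value eight times out of ten; the lower member stays the lower in 606 of 644 pairs that can be ranked; single reaction energies are shifted at least twice as much, 4.2 kcal/mol against 0.3 kcal/mol in the median; the accuracy of either level is not what these counts test. This pair: a change of 0.1 kcal/mol in the difference, within the 0.6 kcal/mol that covers eight pairs in ten; at M06-2X/def2-TZVP as at ωB97M-V/def2-TZVP, the lower reaction energy belongs to the methoxycarbonyl member.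

How often such an estimate holds was counted on some computed cases of the class; for further cases it may hold less often.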